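`[CH:1]#[CH:5].CC(C)(C)[S:7][OH:3]`

C1-H3 and C5-S7 have to be made and O3-H3 has to be broken in `[CH:1]#[CH:5].CC(C)(C)[S:7][OH:3]>>CC(C)(C)[S@:7]([CH:5]=[CH2:1])=[O:3]`. The step drawn here, read from left to right, is a syn addition of a sulfenic acid to an alkyne over five centres, giving the vinyl sulfoxide. The alkyne `[CH:1]#[CH:5]` is two carbons, C1 and C5, joined by a triple bond, each with one hydrogen of its own. The sulfenic acid `CC(C)(C)[S:7][OH:3]` has a tert-butyl group on S7, and S7 is singly bonded to O3, which carries H3. On the right stands one molecule, the vinyl sulfoxide `[CH2:1]=[CH:5][S@:7](=[O:3])C(C)(C)C`. H3 passes from O3 to C1, and C1 now carries two hydrogens. C5 carries one hydrogen and S7, and C1-C5 is drawn as a double bond. S7 holds three groups: the tert-butyl group, C5 and O3, with the sulfur-oxygen bond drawn double. The drawing fixes the configuration at S7. The comparison is of electronic energies in the gas phase; each reaction energy is taken between the separate, relaxed molecules of the two sides; the two levels differ in how the energy is computed, not in the structures: the geometries are those of B3LYP-D3(BJ)/def2-SVP. From B3LYP-D3(BJ)/def2-SVP to ωB97M-V/def2-TZVP this step's reaction energy goes from -29.6 kcal/mol to -32.5 kcal/mol; the shift is -2.9 kcal/mol. Among the 289 steps counted for this class, the same change of level shifts the reaction energy by -4.4 kcal/mol in the median, by -5.1 kcal/mol to -2.8 kcal/mol in eight of ten; among those counted, this step lies inside that span. For a further step in this class, the estimate of the reaction energy at ωB97M-V/def2-TZVP is the value at B3LYP-D3(BJ)/def2-SVP less 4.4 kcal/mol, with a margin of 1.6 kcal/mol (how far that span reaches from its median); it is the shift's spread that the margin measures: how near either level comes to the true value is another matter. For this step the rule yields -29.6 kcal/mol less 4.4 kcal/mol, that is -34.0 kcal/mol, where ωB97M-V/def2-TZVP gives -32.5 kcal/mol, a gap of 1.5 kcal/mol, inside the margin.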